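The reactant side shows a three-membered carbon ring in which one ring carbon bears both a methyl group and an aldehyde group; the other two ring carbons are methylene groups. The labelled reaction is `C[C:9]1([CH:1]=[O:7])C[CH2:3]1>>[O+:7]#[C-:1].C[C:9]1=[CH:3]C1.[H][H]`. As drawn, carbon monoxide, a methyl-substituted cyclopropene and dihydrogen come out of the one molecule: H3-H1 forms, while C1-H1, C3-H3 and C9-C1 break. In the calculation, where the path ends, the product molecules lie side by side in one complex.

Atom by atom, the IAO charge, at B3LYP-D3(BJ)/def2-SVP, in e at the reactant end of the path, then at the transition state, then at the product end: O7 -0.39, -0.22, -0.18; C1 0.26, 0.19, 0.17; H1 0.07, 0.00, 0.01; H3 0.14, 0.02, -0.01; C3 -0.26, -0.18, -0.17; C9 -0.02, 0.01, 0.03. H3 is a hydrogen of a ring methylene group, bonded to C3 in the reactant and to H1 in the dihydrogen product, and the largest shift toward negative charge among the named atoms on the way to the transition state is H3's: 0.12 e. O7 is the oxygen of the aldehyde group, joined to C1 alone, and it ends as the oxygen of carbon monoxide; on the way to the transition state O7 has become more positive by 0.17 e: the largest such shift among the named atoms. By the transition state the larger part of the shift in charge on the named atoms has taken place.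

Again reactant end, transition state, product end of the path: the Wiberg orders (IAO basis, at B3LYP-D3(BJ)/def2-SVP) of the bonds that change: H3-H1 0.00, 0.67, 1.00; C1-H1 0.90, 0.19, 0.00; C3-H3 0.95, 0.26, 0.00; C9-C1 1.02, 0.36, 0.01; C1-O7 1.89, 2.32, 2.51; C9-C3 0.92, 1.46, 1.89. A synchronicity of 1 would mean that the bonds that form or break (H3-H1, C1-H1, C3-H3 and C9-C1) have all gone through the same share of their change in bond order at the transition state; it is 0.96, and the bonds that only change their order are not counted in it. C3-H3 is the bond between a ring methylene carbon and one of its hydrogens, and C3 is the ring neighbour of the carbon that bears the aldehyde group; in the mode that belongs to the single imaginary frequency of 779i cm-1 at the transition state, C3-H3 has the largest share of the stretching of the four forming and breaking bonds: 47%. O7 lies elsewhere in the molecule than C3-H3: the atoms C1 and C9 stand between O7 and C3 in the drawing. For the step that takes the aldehyde group and H3 away from the ring, the calculation finds a 95.3 kcal/mol barrier in electronic energy above the minimum at the reactant end of the path at ωB97M-V/def2-TZVP//B3LYP-D3(BJ)/def2-SVP in the gas phase.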